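I start with the ring as drawn: `O=[C:1]1[O:3][C@H:2]([CH3:8])[CH:6]=[CH:4]1`. It is a five-membered lactone. C1 is the carbonyl carbon, bonded to the ring oxygen O3 and to C4. C4 and C6 share the ring's double bond. C2 sits between O3 and C6 and carries the methyl carbon C8.

Now the product, `O=[C:1]=[CH:4][C@@H:6]([CH3:8])[CH:2]=[O:3]`. The ring is gone. C8 now stands on C6. C2 has become an aldehyde carbon with O3. C1 is the middle carbon of a ketene, doubly bonded to C4.

I list the changes. C8-C2 breaks. C8-C6 forms. That is a methyl shift between neighbouring carbons. O3-C1 breaks, and this opens the lactone. C2-O3 rises to a double bond. C1-C4 rises to a double bond. C4-C6 drops to a single bond. At the saddle point the reacting atoms form a ring of six atoms.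

All of this happens in the same step. A carbon group migrates and a ring bond is cut. How high is the barrier for that? And how does the number move when the functional or the basis set is changed on these same optimised structures?

I fix the convention: unless something else is named, an energy here is an electronic energy at B3LYP-D3(BJ)/def2-SVP in the gas phase, and a barrier is counted from the minimum at the reactant end of the path.

For the step, the calculation gives a barrier of 59.5 kcal/mol in electronic energy above the minimum at the reactant end of the path at B3LYP-D3(BJ)/def2-SVP in the gas phase. The energy change across the step is found as a reaction energy of 24.4 kcal/mol in electronic energy between the minima at the two ends of the path at B3LYP-D3(BJ)/def2-SVP in the gas phase.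

Next I take away the dispersion term and keep the basis set. The calculation gives a barrier of 59.7 kcal/mol in electronic energy above the minimum at the reactant end of the path at B3LYP/def2-SVP//B3LYP-D3(BJ)/def2-SVP in the gas phase. As for the shift, going from B3LYP-D3(BJ)/def2-SVP to B3LYP/def2-SVP//B3LYP-D3(BJ)/def2-SVP, in electronic energy in the gas phase, moves the barrier, counted from the minimum at the reactant end of the path, by 0.2 kcal/mol, which counts as about the same. The energy change across the step is then a reaction energy of 24.6 kcal/mol in electronic energy between the minima at the two ends of the path at B3LYP/def2-SVP//B3LYP-D3(BJ)/def2-SVP in the gas phase.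

Then the other functional with the other basis set. The calculation gives a barrier of 60.8 kcal/mol in electronic energy above the minimum at the reactant end of the path at M06-2X/def2-TZVP//B3LYP-D3(BJ)/def2-SVP in the gas phase, and for the step as a whole a reaction energy of 26.1 kcal/mol in electronic energy between the minima at the two ends of the path at M06-2X/def2-TZVP//B3LYP-D3(BJ)/def2-SVP in the gas phase. As for the shift, going from B3LYP-D3(BJ)/def2-SVP to M06-2X/def2-TZVP//B3LYP-D3(BJ)/def2-SVP, in electronic energy in the gas phase, raises the barrier, counted from the minimum at the reactant end of the path, by 1.3 kcal/mol.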